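`C[C:5]1(C)[S:4][CH:3]=[CH:8][CH:2]=[C:7]1CC#N`

A: The forecaster thought first of the two methyl groups on C5 in this drawing: `C[C:5]1(C)[S:4][CH:3]=[CH:8][CH:2]=[C:7]1CC#N>>C[C:5](C)=[C:7](CC#N)/[CH:2]=[CH:8]\[CH:3]=[S:4]`.

B: Walk me through the drawing before we come to that thought. Which atoms make up the ring?

A: Six of them: S4, C3, C8, C2, C7 and C5. C5 is the saturated ring carbon, bonded to S4 and bearing both methyl groups. C7 carries the cyanomethyl group. The two ring double bonds as drawn are C8-C3 and C7-C2.

B: And the right-hand side?

A: There the ring is open. S4-C5 breaks, S4-C3, C5-C7 and C2-C8 each rise to a double bond, and C7-C2 and C8-C3 each drop to a single bond. As drawn, from left to right, this step is a six-electron ring opening of a 2H-thiopyran, in which the bond from sulfur to the saturated ring carbon breaks, to an open-chain thiocarbonyl compound with a cis middle double bond.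

B: Now the thought itself. What did the methyl groups mean to the forecaster?

A: The forecaster reasoned that a bond to a tertiary carbon would be a weakened bond. It expected a barrier somewhat below that of an unsubstituted ring for that reason.

B: What should pull the other way?

A: The forecaster argued that the new carbon-sulfur double bond would be a weak pi bond compared with the single bond it replaces. It concluded that the opening should be clearly uphill.

B: And the look of the saddle point?

A: The forecaster reasoned that an uphill opening should have a transition state resembling the product. It pictured S4-C5 stretched past the midpoint of its breaking. It concluded that the saddle point would be late. It guessed a number for the barrier and a length for S4-C5 from these arguments.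

B: Then the calculation. How far uphill does the product lie?

A: Unless the sentence names something else, read every energy as electronic energy at M06-2X/def2-TZVP on geometries from B3LYP-D3(BJ)/def2-SVP in the gas phase and every barrier as measured from the reactant at its lowest located minimum. The calculation arrives at a reaction energy of 20.6 kcal/mol at M06-2X/def2-TZVP//B3LYP-D3(BJ)/def2-SVP in the gas phase, in electronic energy, between the reactant and the product, each at its lowest located minimum.

B: And the saddle point on the way there?

A: The path runs in one stage, and its saddle point has a single imaginary frequency of 195i cm-1. The climb to it comes to a barrier of 31.4 kcal/mol at M06-2X/def2-TZVP//B3LYP-D3(BJ)/def2-SVP in the gas phase, in electronic energy, above the reactant at its lowest located minimum. The blind forecast of 31.0 kcal/mol for the barrier in electronic energy above the reactant at its lowest located minimum at M06-2X/def2-TZVP//B3LYP-D3(BJ)/def2-SVP in the gas phase lies 0.4 kcal/mol under the calculated value and counts as a hit.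

B: How long is the breaking bond there?

A: The optimised structures have S4-C5 at 1.87 Å at the reactant end of the path and S4-C5 at 2.70 Å at the transition state. The forecast of 2.35 Å for S4-C5 is 0.35 Å shorter than the calculated value.

B: What happens to the charges on those two atoms?

A: Charges are IAO charges and bond orders are Wiberg bond orders in the IAO basis, at B3LYP-D3(BJ)/def2-SVP. The path opens with S4 with a charge of 0.17 e at the reactant end of the path and C5 with a charge of -0.01 e. The saddle point has S4 with a charge of -0.06 e at the transition state and C5 with a charge of 0.13 e.

B: How far have the bonds travelled by then?

A: The breaking bond stands at an S4-C5 bond order of 0.25, and S4-C5 has made 77% of its change in bond order. The bonds headed for double-bond character show an S4-C3 bond order of 1.59, a C5-C7 bond order of 1.46 and a C2-C8 bond order of 1.48. The pair headed for single bonds shows a C7-C2 bond order of 1.31 and a C8-C3 bond order of 1.34. The blind forecast that the transition state would be late holds: the saddle point is late.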